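The ring to look at in `C[C:5]#[N+:6][O-:2].O=C1C=CC(=O)[CH:7]=[C:3]1Br>>C[C:5]1=[N:6][O:2][C@:3]2(Br)C(=O)C=CC(=O)[C@H:7]12` has five atoms at the saddle point: C5, N6 and O2 from one reactant, C3 and C7 from the other. One reactant, `C[C:5]#[N+:6][O-:2]`, is a nitrile oxide. It is a short linear chain as drawn: a methyl group on C5, a triple bond from C5 to N6, and O2 on N6, with a formal positive charge on N6 and a formal negative charge on O2. The other reactant, `O=C1C=CC(=O)[C:3](Br)=[CH:7]1`, is a bromobenzoquinone: a six-membered ring of carbon atoms with two carbonyl groups across the ring from each other and two carbon-carbon double bonds between them. One of these double bonds is C7-C3, with bromine on C3 and hydrogen on C7, and each of these two atoms has a carbonyl carbon as its ring neighbour. The other double bond carries hydrogen on both of its carbons, and it stands unchanged in the product.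

Now read across the arrow to `C[C:5]1=[N:6][O:2][C@:3]2(Br)C(=O)C=CC(=O)[C@H:7]12`. C5 is joined to C7, and O2 is joined to C3. Of the two ways of joining the ends, the one drawn places the oxygen on the carbon that bears bromine and the carbon of the nitrile oxide on the carbon that bears hydrogen. A new five-membered ring of C5, N6, O2, C3 and C7 results, fused to the six-membered ring along C7-C3. The formal charges are gone from the drawn product. C3 now holds bromine, O2, C7 and a carbonyl carbon, all by single bonds. C7 holds its hydrogen, C5, C3 and the other carbonyl carbon. The methyl group stays on C5.

No structure was relaxed in a solvent: each number there rests on single points at the gas-phase geometries and is set against the gas phase; energies are electronic, at B3LYP-D3(BJ)/def2-SVP, the barrier counted from the complex of the two partners; 0.5 kcal/mol or less counts as about the same. For the passage through this ring the calculation finds a barrier of 14.3 kcal/mol in the gas phase. With the conductor-like model, acetonitrile lowers the barrier by 0.1 kcal/mol; toluene lowers it by 0.1 kcal/mol: both count as about the same as in the gas phase. With SMD, acetonitrile raises the barrier by 0.1 kcal/mol; toluene raises it by 0.5 kcal/mol: both count as about the same as in the gas phase. For toluene SMD leaves the barrier 0.6 kcal/mol above the conductor-like model's, the larger of the two gaps between the models. By charge is meant the IAO charge. The labelled atoms are, as drawn, C5, N6 and O2 of the nitrile oxide and C3 and C7 of the quinone ring; at them C5-C7 and O2-C3 form, C5-N6 drops to a double bond, and C7-C3 drops to a single bond. Signs aside, the labelled atoms bear about as much charge at the transition state as at the reactant end of the path. In every 100 steps computed alike whose labelled atoms bear about as much charge, signs aside, at the transition state, acetonitrile in the conductor-like model lowers the barrier in 47, raises it in 18 and leaves it about the same in 35: this step belongs to the 35 with about the same barrier; in SMD acetonitrile leaves this step's barrier about the same.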